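`CCC=[C:4]=[O:3].O=[C:1]=[CH:6]C(F)(F)F`

Two bonds have to be made: C6-C4 forms and C1-O3 forms. Two double bonds give way in the same step: C6-C1 drops to a single bond and C4-O3 drops to a single bond. The four labelled atoms come in pairs from two molecules. Ethylketene, `CCC=[C:4]=[O:3]`, supplies C4 and O3. Its C4 is the central carbon of a cumulated chain, doubly bonded to O3 on one side and to an unlabelled carbon on the other. That unlabelled carbon carries one hydrogen atom and the ethyl group, which therefore stands next to C4 and not on it. Trifluoromethylketene, `O=[C:1]=[CH:6]C(F)(F)F`, supplies C1 and C6. Its C1 is likewise a central carbon, doubly bonded to C6 and to an unlabelled oxygen atom. C6 carries one hydrogen atom and the trifluoromethyl group, which therefore stands directly on a reacting atom.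

The product, `CC/C=[C:4]1/[O:3][C:1](=O)[C@H:6]1C(F)(F)F`, holds a four-membered ring. Its ring atoms are C4, O3, C1 and C6, and O3 is the only oxygen atom in the ring. C1 lies between O3 and C6 and keeps the unlabelled oxygen atom as a carbonyl oxygen outside the ring, so C1 and O3 make up a cyclic ester. C4 lies between O3 and C6 and keeps its double bond to the unlabelled carbon, now an exocyclic double bond. The hydrogen atom and the ethyl group stay on that carbon, so the ethyl group ends up in a propylidene side chain. C6 keeps its hydrogen atom and the trifluoromethyl group, and as drawn it is a stereocentre in the ring, flanked by C1 and C4. The drawn product also fixes the geometry of the exocyclic double bond.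

A card of this reaction's class is counted over 35 reactions that we have computed ourselves, each with a path that joins its two ends; each is, as drawn, a [2+2] cycloaddition of two ketenes to a 4-alkylidene beta-lactone (the diketene type); all of them pair two monosubstituted ketenes, have an acceptor group, an alkyl group or a group bound through O, N, S or Se as their varied group, and have 11 to 14 non-hydrogen atoms in all. A barrier counts from the separated molecules; all energies are electronic, at ωB97M-V/def2-TZVP//B3LYP-D3(BJ)/def2-SVP in the gas phase. On the card the middle eight tenths of the barriers run from 11.2 kcal/mol to 25.5 kcal/mol, around a median of 18.5 kcal/mol. With each member left out in turn, the median of the others misses its barrier by 4.8 kcal/mol on the mean and comes within two kcal/mol for 26% of them. Left out in its turn, this reaction is given 18.4 kcal/mol. The barrier from the calculation itself is 30.9 kcal/mol. Among the card's barriers this one lies over the upper end of the span that holds eight of ten. The estimate is 12.5 kcal/mol too low; this miss is larger than the card's mean error, 4.8 kcal/mol. At the saddle point, C6-C4 measures 1.63 Å to 1.89 Å in eight of ten of the card's reactions, 1.72 Å by the card's estimate and 1.65 Å in the calculation; C1-O3 measures 2.35 Å to 2.48 Å in eight of ten of the card's reactions, 2.41 Å by the card's estimate and 2.42 Å in the calculation. As judged by how far its bonds have changed, the saddle point is central.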